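In `FC(F)[C:8]#[N+:6][N-:1]c1ccccc1` a difluoromethyl group sits on C8 and a phenyl group on N1; in cyclobutanone, `C1C[C:5](=[O:9])C1`, the carbonyl carbon C5 carries O9 and stands between two methylene groups of a four-membered ring. The two molecules give `FC(F)[C:8]1=[N:6][N:1](c2ccccc2)[C:5]2(CCC2)[O:9]1`, and the whole step reads `FC(F)[C:8]#[N+:6][N-:1]c1ccccc1.C1C[C:5](=[O:9])C1>>FC(F)[C:8]1=[N:6][N:1](c2ccccc2)[C:5]2(CCC2)[O:9]1`. As drawn, from left to right, this step is a 1,3-dipolar cycloaddition of a nitrile imine to a carbonyl group. The reacting chain of the first molecule runs C8, N6, N1. C8 is triply bonded to N6, which bears a positive formal charge, and N6 is bonded to N1, which bears a negative formal charge. The carbon attached to C8 holds two fluorine atoms and one hydrogen. On the product side two new bonds stand. C8-O9 forms between one end of the chain and the carbonyl oxygen, and N1-C5 forms between the other end and the carbonyl carbon. No atom leaves its partner. C8-N6 is triple on the left and double on the right, and O9-C5 drops to a single bond. The atoms C8, N6, N1, C5 and O9 make up a five-membered ring in the product, and neither nitrogen bears a formal charge there. N1 has three neighbours in the product: N6, C5 and a carbon of the phenyl ring. C8 also has three: N6, O9 and the carbon of the difluoromethyl group. C5 has four neighbours, N1, O9 and the two methylene carbons, and it is the one atom shared by the five-membered ring and the four-membered ring. Electronic energies in the gas phase are used throughout; one set of geometries, optimised at B3LYP-D3(BJ)/def2-SVP, serves both levels; by reaction energy is meant the difference between the separate, relaxed molecules of the two sides. The reaction energy of this step is -41.8 kcal/mol at B3LYP/def2-SVP, -50.1 kcal/mol at B3LYP-D3(BJ)/def2-SVP; the shift is -8.3 kcal/mol. Within the class, over 80 counted steps, the same change of level shifts the reaction energy by -6.5 kcal/mol in the median, by -8.6 kcal/mol to -4.4 kcal/mol in eight of ten; among those counted, this step lies inside that span. For a further step of this class, its reaction energy at B3LYP/def2-SVP less 6.5 kcal/mol stands for the one at B3LYP-D3(BJ)/def2-SVP, allowing 2.1 kcal/mol, that span's farthest reach from its median; that margin is on the change of level alone. For this step the rule yields -41.8 kcal/mol less 6.5 kcal/mol, that is -48.3 kcal/mol, against -50.1 kcal/mol at B3LYP-D3(BJ)/def2-SVP, 1.8 kcal/mol away, inside the margin; if the 6.5 kcal/mol is left out, the gap comes to 8.3 kcal/mol.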